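How high is the barrier of this step, and which number should I mean when I say the barrier?

Start with what the drawing shows: `CS[C:8](=[S:3])[O:4][C@@:1](C)(C(F)(F)F)[CH3:6]>>CS[C:8]([SH:3])=[O:4].C[C:1](C(F)(F)F)=[CH2:6]`. C1 carries a methyl group, a trifluoromethyl group, O4 and C6, and C6 is a second methyl group that bears H6. O4 links C1 to C8. C8 holds the thiocarbonyl sulfur S3 and a methyl group attached through sulfur. Reading across the arrow, the C6-H6 bond breaks, the S3-H6 bond forms and C1-O4 breaks. C6-C1 rises to a double bond, O4-C8 rises to a double bond and C8-S3 drops to a single bond. At the transition state the reacting atoms form a ring of six atoms. As drawn, from left to right, this step is a Chugaev elimination.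

The forecaster reasoned that the breaking C1-O4 bond would gain partial cationic character at C1, and that the alkyl substitution there would stabilise it. The trifluoromethyl group should work against this by destabilising any positive character at C1. The alkene formed should have only weak stabilisation. The forecaster concluded that the barrier would lie somewhat above that of a tertiary centre without the trifluoromethyl group. For the overall energy, the forecaster expected the trade of thiocarbonyl for carbonyl to be strongly favourable, and it thought the split into two molecules would cost little. The step as a whole was expected to release energy.

Now to your number, which needs a stated basis: the level is ωB97M-V/def2-TZVP//B3LYP-D3(BJ)/def2-SVP in the gas phase and the energies are given in electronic energy, unless something else is named; a barrier is counted from the reactant at its lowest located minimum. For this saddle point the calculation reaches a barrier in electronic energy above the reactant at its lowest located minimum at ωB97M-V/def2-TZVP//B3LYP-D3(BJ)/def2-SVP in the gas phase that comes to 39.9 kcal/mol. The blind forecast of 34.0 kcal/mol for the barrier in electronic energy above the reactant at its lowest located minimum at ωB97M-V/def2-TZVP//B3LYP-D3(BJ)/def2-SVP in the gas phase was 5.9 kcal/mol too low.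

What happens when the geometries stay and only the method changes? On the geometries optimised at B3LYP-D3(BJ)/def2-SVP, the saddle point's and those of the minima on both sides, the barrier in electronic energy above the reactant at its lowest located minimum in the gas phase comes to 33.1 kcal/mol at B3LYP-D3(BJ)/def2-SVP, 40.6 kcal/mol at M06-2X/6-311+G(d,p), 37.3 kcal/mol at ωB97X-D/6-311+G(d,p), 38.3 kcal/mol at ωB97X-D/def2-TZVP and 39.9 kcal/mol at ωB97M-V/def2-TZVP. Each method can be set against the one that made the geometries. In electronic energy in the gas phase, the change from B3LYP-D3(BJ)/def2-SVP to M06-2X/6-311+G(d,p)//B3LYP-D3(BJ)/def2-SVP raises the barrier, counted from the reactant at its lowest located minimum, by 7.5 kcal/mol. Next, in electronic energy in the gas phase, the change from B3LYP-D3(BJ)/def2-SVP to ωB97X-D/6-311+G(d,p)//B3LYP-D3(BJ)/def2-SVP raises the barrier, counted from the reactant at its lowest located minimum, by 4.2 kcal/mol. Then in electronic energy in the gas phase, the change from B3LYP-D3(BJ)/def2-SVP to ωB97X-D/def2-TZVP//B3LYP-D3(BJ)/def2-SVP raises the barrier, counted from the reactant at its lowest located minimum, by 5.2 kcal/mol.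

Last comes the surrounding medium, with two continuum models for each of two solvents. With the first solvent, going from the gas phase to a conductor-like polarizable continuum model of acetonitrile at B3LYP-D3(BJ)/def2-SVP, in electronic energy, lowers the barrier, counted from the reactant at its lowest located minimum, by 2.0 kcal/mol, and going from the gas phase to the SMD (solvation model based on density) continuum model of acetonitrile at B3LYP-D3(BJ)/def2-SVP, in electronic energy, lowers the barrier, counted from the reactant at its lowest located minimum, by 2.3 kcal/mol. With the second, going from the gas phase to a conductor-like polarizable continuum model of toluene at B3LYP-D3(BJ)/def2-SVP, in electronic energy, lowers the barrier, counted from the reactant at its lowest located minimum, by 1.1 kcal/mol, and going from the gas phase to the SMD (solvation model based on density) continuum model of toluene at B3LYP-D3(BJ)/def2-SVP, in electronic energy, lowers the barrier, counted from the reactant at its lowest located minimum, by 1.2 kcal/mol.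

That leaves where the step leads. The path closes with a 5.2 kcal/mol reaction energy in electronic energy between the minima at the two ends of the path at B3LYP-D3(BJ)/def2-SVP in the gas phase. The path also closes with a 5.4 kcal/mol reaction energy in electronic energy between the minima at the two ends of the path at ωB97M-V/def2-TZVP//B3LYP-D3(BJ)/def2-SVP in the gas phase. The step carries a 10.2 kcal/mol reaction energy in electronic energy between the separate, relaxed molecules of the two sides at ωB97M-V/def2-TZVP//B3LYP-D3(BJ)/def2-SVP in the gas phase. On the energy of the whole step, the blind forecast of -6.0 kcal/mol for the reaction energy in electronic energy between the separate, relaxed molecules of the two sides at ωB97M-V/def2-TZVP//B3LYP-D3(BJ)/def2-SVP in the gas phase was 16.2 kcal/mol too low.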